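`[H]/[N:6]=[C:2](C)/[CH:9]=[CH:5]\[CH:8](C)N`

The bond C8-H8 of `[H]/N=C(C)/C=C\C(C)N` is the one that the opening step breaks. With labels the molecule reads `[H]/[N:6]=[C:2](C)/[CH:9]=[CH:5]\[CH:8](C)N`. N6 is an imine nitrogen: it is doubly bonded to C2 and carries a single hydrogen of its own. C2 bears a methyl group and is singly bonded to C9. C9 and C5 share a double bond, and each carries one hydrogen. C5 is singly bonded to C8, a carbon with four single bonds, whose three remaining partners are a methyl group, an amino group and H8. The double bond of C9 and C5 is drawn cis, which puts C2 and C8 on one side of it. Counted round from H8 over C8, C5, C9 and C2 to N6, the reacting atoms form a ring of six atoms at the saddle point. In step 1 N6-H8 forms and C8-H8 breaks.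

With the former H8 drawn on N6, the valences of the skeleton fix the remainder of the drawing. C2-N6 drops to a single bond, C2-C9 rises to a double bond, C9-C5 drops to a single bond and C8-C5 rises to a double bond. What do lengths and bond orders say of the one picture at the saddle point? Here, by bond order is meant the Wiberg bond order in the IAO basis, by charge the IAO charge, at B3LYP-D3(BJ)/def2-SVP on the data set's geometries. The optimised saddle point has C8-H8 at 1.38 Å and N6-H8 at 1.34 Å at the saddle point of step 1. For the two bonds to H8 the calculation finds C8-H8 with a bond order of 0.42 and N6-H8 with a bond order of 0.45. On the imine side of the ring stand C2-N6 with a bond order of 1.50 and C2-C9 with a bond order of 1.32. On the other side stand C9-C5 with a bond order of 1.49 and C8-C5 with a bond order of 1.27.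

The product of this step is `C/C(N)=C/C=C(\C)N`, with labels `C/[C:2](=[CH:9]/[CH:5]=[C:8](\C)N)[NH2:6]`. N6 is now an amino nitrogen on C2, and H8 is one of its two hydrogens. C8 carries a methyl group, an amino group and no hydrogen. Two double bonds are drawn, one between C2 and C9 and one between C5 and C8, with the single bond of C9 and C5 between them. The molecule is a diene, and each of its terminal carbons bears one methyl and one amino group. The two methyl groups and the amino group on C8 are bonded in the product as in the reactant.

Which of several like atoms carries a label into the next step is our convention, no finding; otherwise an atom keeps its label throughout.

In the diene the terminal carbons C2 and C8 have no bond to each other. A bond drawn between them makes a ring of four atoms out of C2, C9, C5 and C8. In step 2 C8-C2 forms. The drawing then changes round the ring: C8-C5 drops to a single bond, C5-C9 rises to a double bond and C2-C9 drops to a single bond. How close are C8 and C2 at the saddle point, and what bond order do they share there? The saddle point of this step has a C8-C2 distance of 2.21 Å at the saddle point of step 2, and the computed orders give C8-C2 with a bond order of 0.42. The three other ring bonds come out as C8-C5 with a bond order of 1.22, C5-C9 with a bond order of 1.62 and C2-C9 with a bond order of 1.24.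

The product is `CC1(N)C=CC1(C)N`, with labels `C[C:2]1([NH2:6])[CH:9]=[CH:5][C:8]1(C)N`. It is a cyclobutene. C9 and C5 share the double bond of the ring and keep one hydrogen each. C2 and C8 are neighbours in the ring, both with four single bonds, and each carries a methyl group and an amino group. All three structures of this chain of steps are isomers of one another. From the first structure to the last, by the labels: N6-H8 and C8-C2 are there at the end and were not at the start; C8-H8 was there at the start and is not at the end.

How high do the two saddle points lie, and where does the cyclobutene stand against the open-chain imine?

All energies here are electronic energies, without zero-point or thermal corrections, at B3LYP-D3/TZVP in the gas phase; a barrier counts from the molecule before its step, optimised on its own. The RGD1 data set reports no path followed from any of these saddle points at a DFT level: it tied each to its reaction by a trained classifier; the energies, at B3LYP-D3/TZVP, are the set's; the bond orders and charges, at B3LYP-D3(BJ)/def2-SVP on its geometries, are ours. The data set lists step 1 in the opposite direction: there the side told here as the reactant is listed as the product, and the barrier told here is counted from the data set's own energies of the saddle point and of that side. Each step is an entry of its own in the data set; we have joined them: one entry's product is the next entry's reactant, and its energies in the two entries agree within 0.05 kcal/mol. Whether a molecule would take this road, the numbers do not say. In kcal/mol, with the starting molecule at zero: step 1 climbs 28.2 to 28.2 and ends at -7.1; step 2 climbs 49.0 to 41.9 and ends at 18.5.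

The second step shows how a height is built: the product of step 1 lies 7.1 kcal/mol below the starting molecule; step 2's barrier is 49.0 kcal/mol; so its saddle point lies 41.9 kcal/mol above the starting molecule. As to the top of the profile, the highest point of this chain is the saddle point of step 2, 41.9 kcal/mol above the starting molecule. Counted between any point and a saddle point behind it, the largest rise from a point of this chain to a later saddle point is 49.0 kcal/mol, from the product of step 1 to the saddle point of step 2. As to the cyclobutene, this chain ends 18.5 kcal/mol above the starting molecule. For the diene both directions are counted: from the product of step 1 the way back is lower than the way on: 35.3 kcal/mol back over step 1's saddle point, 49.0 kcal/mol on over step 2's. On the two barriers set side by side: step 2 has the largest barrier, 49.0 kcal/mol, which is also the largest rise to any later saddle point: judged by electronic energy, it is the slowest step of this chain.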